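What happens to the bonds when these two molecules meet, and how high is the barrier?

Start from the drawing: `FC(F)(F)[C:9]([CH:6]=[CH2:1])=[O:2].C1C[CH:5]=[CH:8]O1>>FC(F)(F)[C:9]1=[CH:6][CH2:1][C@H:5]2CCO[C@H:8]2[O:2]1`. On the open-chain partner, C9 is a carbonyl carbon: it is double-bonded to O2 and bears the trifluoromethyl group. Its other neighbour is C6, which carries one hydrogen and is double-bonded to C1, a methylene end. So O2, C9, C6 and C1 make a chain of four atoms with two double bonds, C9-O2 and C1-C6, linked through the single bond C6-C9.

The other partner is a five-membered ring with one oxygen in it. Its one double bond is C5-C8. C8 is bonded directly to the ring oxygen, C5 is bonded to a ring methylene carbon, and each of the two carries one hydrogen.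

Now read the product and see what has to change. C1 is bonded to C5 and O2 is bonded to C8, so the two ends of the chain have joined the two ends of the ring's double bond. Two bonds form, C1-C5 and O2-C8. In the same step, C1-C6, C9-O2 and C5-C8 each drop to a single bond, and C6-C9 rises to a double bond. C9 keeps its trifluoromethyl group and has O2 as a singly bonded neighbour. C8 is bonded to two oxygens, the ring oxygen and O2. The five-membered ring stays, and a new ring runs through C1, C6, C9, O2, C8 and C5, with C6-C9 as its one double bond.

At the transition state the reacting atoms form a ring of six atoms, and the calculation has this saddle point as endo. The next question is the height of the barrier.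

Energies are electronic, at B3LYP-D3(BJ)/def2-SVP; the barrier is counted from the complex of the two partners; each number in a solvent rests on single points at the gas-phase geometries and is set against the gas phase; 0.5 kcal/mol or less counts as about the same.

The calculation gives this step a barrier of 13.9 kcal/mol in the gas phase.

In the conductor-like model acetonitrile lowers the barrier by 2.9 kcal/mol and toluene lowers it by 1.5 kcal/mol.

In SMD acetonitrile lowers the barrier by 2.9 kcal/mol and toluene lowers it by 1.3 kcal/mol.

Which of the two continuum models is used, the conductor-like one or SMD, moves the barrier by no more than 0.5 kcal/mol for either solvent.

The charges are IAO charges.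

The labelled atoms are C1, C6, C9 and O2 of the chain and C5 and C8 of the ring: at them C1-C5 and O2-C8 form, C6-C9 rises to a double bond, and C1-C6, C9-O2 and C5-C8 each drop to a single bond.

The labelled atoms bear 0.11 e more charge, whatever its sign, at the transition state than at the reactant end of the path.

In every 100 steps computed alike whose labelled atoms bear over 0.10 e more charge, signs aside, at the transition state, acetonitrile in the conductor-like model lowers the barrier in 64, raises it in 15 and leaves it about the same in 21: this step belongs to the 64 with the lower barrier; in SMD acetonitrile lowers this step's barrier.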